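I start with the drawn reactant, `N/[N:3]=[C:2](N)\[C:5](O)=[CH:6]/N`. N3 carries an amino group and is double-bonded to C2. C2 bears an amino group of its own and is joined to C5. C5 holds the hydroxyl group and is double-bonded to C6. C6 has one hydrogen and an amino group. So I have a chain of four atoms, N3, C2, C5, C6, with two double bonds at its ends and a single bond in the middle.

Now the product, `N[N:3]1[C:2](N)=[C:5](O)[CH:6]1N`. It is a four-membered ring as drawn. C6-N3 forms. C2-N3 drops to a single bond. C5-C6 drops to a single bond. C2-C5 rises to a double bond. All substituents stay where they were. The reacting atoms form a ring of four atoms at the saddle point.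

The saddle point and the minima on both sides of it were optimised at B3LYP-D3(BJ)/def2-SVP. Every other level is a single point on those geometries.

My questions are these. How high is the barrier at the geometry's own level? What does each of the other levels give for it? What does the dispersion term do to it? What do the reaction energies come to?

I fix the convention once: what follows is electronic energy at B3LYP-D3(BJ)/def2-SVP in the gas phase wherever nothing else is named, with each barrier counted from the minimum at the reactant end of the path.

I take the barriers one level at a time: with the saddle point and the minima on both sides kept as optimised at B3LYP-D3(BJ)/def2-SVP, the barrier in electronic energy above the minimum at the reactant end of the path in the gas phase comes to 66.3 kcal/mol at B3LYP-D3(BJ)/def2-SVP, 66.2 kcal/mol at B3LYP/def2-SVP, 68.5 kcal/mol at M06-2X/def2-TZVP and 66.1 kcal/mol at ωB97M-V/def2-TZVP.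

Next, the reaction energies, in the same order of levels. The geometry's own level has a 27.6 kcal/mol reaction energy in electronic energy between the minima at the two ends of the path at B3LYP-D3(BJ)/def2-SVP in the gas phase. Leaving the dispersion term out, I find a 26.7 kcal/mol reaction energy in electronic energy between the minima at the two ends of the path at B3LYP/def2-SVP//B3LYP-D3(BJ)/def2-SVP in the gas phase. The next level yields a 21.9 kcal/mol reaction energy in electronic energy between the minima at the two ends of the path at M06-2X/def2-TZVP//B3LYP-D3(BJ)/def2-SVP in the gas phase. The remaining one has a 20.7 kcal/mol reaction energy in electronic energy between the minima at the two ends of the path at ωB97M-V/def2-TZVP//B3LYP-D3(BJ)/def2-SVP in the gas phase.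

Now the shifts of the barrier. On the dispersion term, at B3LYP-D3(BJ)/def2-SVP, in electronic energy, the D3(BJ) dispersion term moves the barrier, counted from the minimum at the reactant end of the path, by 0.1 kcal/mol, which counts as about the same. Then the two other levels in turn. Going from B3LYP-D3(BJ)/def2-SVP to M06-2X/def2-TZVP//B3LYP-D3(BJ)/def2-SVP, in electronic energy in the gas phase, raises the barrier, counted from the minimum at the reactant end of the path, by 2.2 kcal/mol. Going from B3LYP-D3(BJ)/def2-SVP to ωB97M-V/def2-TZVP//B3LYP-D3(BJ)/def2-SVP, in electronic energy in the gas phase, moves the barrier, counted from the minimum at the reactant end of the path, by 0.2 kcal/mol, which counts as about the same.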